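The groups on and next to the reacting atoms can be read straight off the drawing: `O=C1CC[N+:8](=[CH2:7])[N-:2]1.N#CC[CH:9]=[CH2:3]>>N#CC[C@@H:9]1[CH2:7][N:8]2CCC(=O)[N:2]2[CH2:3]1`. As drawn, from left to right, this step is a 1,3-dipolar cycloaddition of an azomethine imine to an alkene. One molecule, `[CH2:7]=[N+:8]1CCC(=O)[N-:2]1`, is a five-membered ring of two nitrogens, two methylene carbons and a carbonyl carbon. N2 carries the negative charge and sits directly on the carbonyl carbon. N8, bonded to N2, carries the positive charge and is double-bonded to C7, an unsubstituted methylene end. The other molecule, `[CH2:3]=[CH:9]CC#N`, is a terminal alkene: C3 is a methylene end with two hydrogens, and C9 bears one hydrogen and the cyanomethyl group. The cyano group stands one carbon away from C9. Two bonds form, C7-C9 and N2-C3, while C7-N8 and C9-C3 each drop to a single bond. The product, `N#CC[C@@H:9]1[CH2:7][N:8]2CCC(=O)[N:2]2[CH2:3]1`, has a new five-membered ring through C7, C9, C3, N2 and N8, fused to the original ring along the nitrogen-nitrogen bond. Both formal charges are gone, and C9 is now a stereocentre bearing the cyanomethyl group. Both barriers are electronic energies in the gas phase, counted from the separated molecules, on geometries from B3LYP-D3(BJ)/def2-SVP. At B3LYP-D3(BJ)/def2-SVP this step's barrier is 5.3 kcal/mol, at B3LYP-D3(BJ)/def2-TZVP 9.9 kcal/mol: a move by +4.6 kcal/mol. The moves of 339 steps computed alike in its class have the median +4.9 kcal/mol; eight of ten are found in the span from +3.8 kcal/mol to +6.1 kcal/mol: this step lies inside that span. For a next step of this class computed alike, add the class's median to its barrier at B3LYP-D3(BJ)/def2-SVP and allow 1.2 kcal/mol either way for the barrier at B3LYP-D3(BJ)/def2-TZVP: in the class itself that held for eight of ten or more of the steps. Taken as it is, this step's barrier at B3LYP-D3(BJ)/def2-SVP misses the one at B3LYP-D3(BJ)/def2-TZVP by 4.6 kcal/mol; with the median added it reads 10.2 kcal/mol and misses by 0.3 kcal/mol: within the allowance. This step belongs to the 339 steps counted.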